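Take the reaction as drawn, `C1CO[B:5]([CH2:4][CH:9]=[CH2:6])O1.FC[CH:7]=[O:3]>>FC[C@H:7]([CH2:6][CH:9]=[CH2:4])[O:3][B:5]1OCCO1`, and read off the groups at its reacting atoms. As drawn, from left to right, this step is an allylboration of an aldehyde. What sits on B5? Two oxygen atoms and C4. B5 and those oxygens belong to a five-membered ring, closed by a two-carbon bridge, and the left-hand molecule is a cyclic boronic ester. C4 is a methylene carbon joined to C9, and C9 is double-bonded to the methylene end C6: an allyl group on boron. And the partner? It is fluoroacetaldehyde. C7 is its carbonyl carbon, double-bonded to O3, and C7 bears one hydrogen and a fluoromethyl group, with the fluorine one carbon away. Which bonds change? C6-C7 forms, joining the methylene end of the allyl group to the carbonyl carbon; B5-O3 forms; and C4-B5 breaks. Along the chain, C6-C9 drops to a single bond and C9-C4 rises to a double bond, and O3-C7 drops to a single bond. In the product you find C7 bearing four different groups: hydrogen, fluoromethyl, O3 and C6. The geometries are those optimised in the gas phase, and a solvent model enters by single-point energies on them; the barriers told here are electronic energies, all at B3LYP-D3(BJ)/def2-SVP; each barrier stands above the separated molecules. The path computed for this step runs through the boat saddle point, though the chair is lower in energy. This step's barrier is 3.6 kcal/mol in the gas phase and 4.3 kcal/mol in a conductor-like polarizable continuum model of toluene; the shift with the change of medium is +0.7 kcal/mol. In the class as counted, 56 steps, the shifts centre on a median of +0.7 kcal/mol, with eight of ten inside +0.4 kcal/mol to +1.3 kcal/mol; this step belongs to those counted and lies within that span. Should a further step of the class come up, add 0.7 kcal/mol to its barrier in the gas phase to estimate the one in the conductor-like model of toluene; the margin that goes with the estimate is 0.6 kcal/mol, the farthest that the span runs from its median; the margin speaks of the shift alone and leaves open whether the continuum model is right; more than half of the median shift is margin here (0.6 kcal/mol of 0.7 kcal/mol): the direction carries to a further step, the size much less so. For the step at hand, 3.6 kcal/mol plus 0.7 kcal/mol gives 4.3 kcal/mol, the very value computed in the conductor-like model of toluene, to the tenth; had nothing been added, 0.7 kcal/mol would lie between the two.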